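Start at the reactant end of the path, where every bond stands as drawn in `CC[C:2](CC)([CH2:5]C(F)(F)F)[S@:6](C)=[O:9]>>CC[C:2](CC)=[CH:5]C(F)(F)F.C[S:6][OH:9]`. Trust only what the drawing shows, and read it atom by atom. C2 carries two ethyl groups, the sulfur S6 and the methylene carbon C5. C5 carries H5 and the trifluoromethyl group. S6 carries a methyl group and O9. The step drawn here, read from left to right, is a sulfoxide syn elimination.

Now compare the two sides of the arrow. H5 is bonded to C5 on the left and to O9 on the right, so H5-O9 forms and H5-C5 breaks. C2-S6 breaks as well. C2 and C5 stay bonded, and C5-C2 rises to a double bond in `CCC(=CC(F)(F)F)CC`. S6 keeps its methyl group and O9, S6-O9 drops to a single bond, and the second product is `CSO`.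

The drawing stops there; the path has to come from the calculation. The setting, unless another is named: electronic energy, B3LYP-D3(BJ)/def2-SVP, the gas phase, with a barrier measured from the minimum at the reactant end of the path. Bond orders are Wiberg bond orders in the IAO basis.

Take H5 and O9, the pair that has to end up bonded, and C2 and S6, the pair drawn as parting. What distance separates H5 from O9 along the path, and what do H5-C5 and C2-S6 measure at that same point? Once 25% of the stretch of the path in which the bonds change lies behind, the electronic energy at B3LYP-D3(BJ)/def2-SVP in the gas phase has come to 13.2 kcal/mol above the minimum at the reactant end of the path; H5-O9 measures 1.70 Å (bond order 0.13), H5-C5 measures 1.13 Å (0.79), C2-S6 measures 2.28 Å (0.61).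

Those are lengths at one place only. Where does the transition state lie? The transition state comes at 45% of the stretch of the path in which the bonds change. A sceptic asks for a second measure. How far have H5-O9, H5-C5 and C2-S6 come there? Early or late is judged here by the bond orders: on average the three forming and breaking bonds have come 49% of their way at the transition state (early under 40%, late over 60%), which makes it central; the place on the way, in per cent of the stretch, is a second measure. Does any of those three stand apart from the others at that saddle point? H5-O9, H5-C5 and C2-S6 are about equally far along at the transition state.

And what does it cost to reach that saddle point? The calculation finds a barrier of 19.2 kcal/mol at B3LYP-D3(BJ)/def2-SVP in the gas phase, in electronic energy, above the minimum at the reactant end of the path, next to a barrier of 30.8 kcal/mol at ωB97M-V/def2-TZVP//B3LYP-D3(BJ)/def2-SVP in the gas phase, in electronic energy, above the minimum at the reactant end of the path.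

Do H5-O9 and H5-C5 change together or one after the other? Along the path H5-O9 and H5-C5 change together. Along the path the bonds change in one stage.

Look once more at the same atoms, H5, O9, C2 and S6. What do their distances come to at the close of the stretch in which the bonds change? Once 98% of the stretch of the path in which the bonds change lies behind, the electronic energy at B3LYP-D3(BJ)/def2-SVP in the gas phase has come to 5.6 kcal/mol above the minimum at the reactant end of the path; H5-O9 measures 0.98 Å (bond order 0.80), H5-C5 measures 2.02 Å (0.06), C2-S6 measures 3.05 Å (0.05). At 98% of that stretch the path is not yet at its end: the energy there lies 3.6 kcal/mol above the minimum at the product end of the path. The calculation gives a 2.0 kcal/mol reaction energy at B3LYP-D3(BJ)/def2-SVP in the gas phase, in electronic energy, between the minima at the two ends of the path. A basis as small as def2-SVP describes oxidised sulfur poorly. B3LYP-D3(BJ)/def2-SVP puts this step's reaction energy too low: on the same geometries ωB97M-V/def2-TZVP gives +9.8 kcal/mol.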